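`CC(C)O/[CH:1]=[CH:7]/[CH2:2][B:4](Cl)Cl>>CC(C)O[C@@H:1]([CH:7]=[CH2:2])[B:4](Cl)Cl`

`C[Si](C)(C)/[CH:1]=[CH:7]/[CH2:2][B:4](Cl)Cl>>C[Si](C)(C)[C@H:1]([CH:7]=[CH2:2])[B:4](Cl)Cl`

As drawn, from left to right, either reaction is a 1,3-borotropic shift of an allylboron compound.

What stays the same in both reactions is the working part of the molecule. C2 is a methylene carbon carrying boron, B4, which has two chlorines on it. C2 is joined by a single bond to C7, and C7 is joined by a double bond to C1. Each starting material is an allylboron compound with one group on the alkene carbon at the end of the chain.

The chemistry at boron is shared as well: B4-C1 forms and B4-C2 breaks. In the same step, C2-C7 rises to a double bond and C7-C1 drops to a single bond. Both chlorines stay on boron.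

The one change is the group on C1. In the isopropoxy member it is an isopropoxy group, attached through its oxygen. In the trimethylsilyl member it is a trimethylsilyl group, attached through its silicon. C1 is the carbon that picks up boron, so this group stands directly on a reacting atom.

In each product, C1 is a saturated carbon holding a hydrogen, the group, the boron with its two chlorines, and a vinyl group made up of C7 and C2. C1 is drawn as a stereocentre.

Each structure is the one optimised at B3LYP-D3(BJ)/def2-SVP, whatever the level of its energy; all barriers here are electronic energies in the gas phase; at 1.0 kcal/mol or less a gap counts as too close to call; the zero of both barriers is the reactant at its lowest located minimum.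

At B3LYP/def2-SVP the barrier is 31.5 kcal/mol for the isopropoxy member and 24.7 kcal/mol for the trimethylsilyl member: the two lie 6.8 kcal/mol apart, and the trimethylsilyl member has the lower barrier.

At B3LYP-D3(BJ)/def2-SVP one finds a barrier of 29.4 kcal/mol for the isopropoxy member and of 21.2 kcal/mol for the trimethylsilyl member; the gap is 8.2 kcal/mol, and the lower barrier is the trimethylsilyl member's.

Set against B3LYP/def2-SVP, B3LYP-D3(BJ)/def2-SVP moves the isopropoxy member's barrier by -2.1 kcal/mol and the trimethylsilyl member's by -3.5 kcal/mol; the gap, the trimethylsilyl member's barrier less the isopropoxy member's, goes from -6.8 kcal/mol to -8.2 kcal/mol: a move of 1.4 kcal/mol.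

For the 90 pairs counted in this class, which 91 reactions make up, by size, the median move is 2.5 kcal/mol for a barrier and 0.8 kcal/mol for a gap, and eight gaps of ten move by 1.1 kcal/mol or less; the order that is called at B3LYP/def2-SVP, in 57 pairs, stands at B3LYP-D3(BJ)/def2-SVP in 52, is turned round in none and is too close to call in 5; this pair is one of those counted.

As for a further pair of this class, the estimate of the gap at B3LYP-D3(BJ)/def2-SVP is the gap at B3LYP/def2-SVP, to within 1.1 kcal/mol in eight cases of ten; a barrier by itself moves by 2.5 kcal/mol in the median, at least twice as far as a gap (0.8 kcal/mol); what is counted is how the change of level carries through a pair, not the error of either level.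

For this pair the gap's move is 1.4 kcal/mol: beyond the 1.1 kcal/mol of eight in ten; and the order stands: the lower barrier is the trimethylsilyl member's at B3LYP/def2-SVP and at B3LYP-D3(BJ)/def2-SVP.

How often such an estimate holds was counted on some computed cases of the class; for further cases it may hold less often.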